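Look at what sits on the reacting atoms in `C[N:4]1[CH:10]=[C:7](C(=O)C(F)(F)F)[C:1](=[O:8])[C:5]1=[O:9]>>C/[N:4]=[CH:10]/[C:7](C(=O)C(F)(F)F)=[C:1]=[O:8].[C-:5]#[O+:9]`: N4 carries a methyl group, C7 carries a trifluoroacetyl group, and C1 and C5 are neighbouring carbonyl carbons. The ring has five atoms. Which bonds must go? N4-C5 breaks and C5-C1 breaks, and C5 leaves with O9 as carbon monoxide. What happens to the rest? It opens into a chain: N4-C10 rises to a double bond, C7-C10 drops to a single bond, and C1-C7 rises to a double bond.

The step drawn here, read from left to right, is a loss of carbon monoxide from a pyrrole-2,3-dione to an imidoylketene.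

What should that cost? You would expect the price to come from breaking an amide-type bond and an alpha-dicarbonyl bond at once, with the new pi bonds only partly formed. The forecaster reasoned that C5-C1 should already be weak and that the nitrogen lone pair should help drive the opening. It thought the trifluoroacetyl group should lower the barrier somewhat by delocalising charge at the developing ketene. And the energy of the products? The forecaster argued that the strong triple bond of carbon monoxide and the opening of the ring would repay the two lost sigma bonds only in part. It reasoned that a ketene and an imine should be less stable than an amide and a ketone, and it concluded that the step should be uphill.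

So how high is the barrier? Start with the convention: energies are given in electronic energy at ωB97M-V/def2-TZVP//B3LYP-D3(BJ)/def2-SVP in the gas phase and a barrier is counted from the reactant at its lowest located minimum, unless something else is named. The calculation gives a 37.4 kcal/mol barrier in electronic energy above the reactant at its lowest located minimum at ωB97M-V/def2-TZVP//B3LYP-D3(BJ)/def2-SVP in the gas phase. The blind forecast of 37.0 kcal/mol for the barrier in electronic energy above the reactant at its lowest located minimum at ωB97M-V/def2-TZVP//B3LYP-D3(BJ)/def2-SVP in the gas phase came out 0.4 kcal/mol too low, which counts as a hit.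

Where do you start counting? A second zero is open to you, and from there you read a 37.4 kcal/mol barrier in electronic energy above the minimum at the reactant end of the path at ωB97M-V/def2-TZVP//B3LYP-D3(BJ)/def2-SVP in the gas phase.

Now hold the geometries fixed and change the method: on the geometries optimised at B3LYP-D3(BJ)/def2-SVP, the saddle point's and those of the minima on both sides, the barrier in electronic energy above the reactant at its lowest located minimum in the gas phase comes to 39.9 kcal/mol at B3LYP-D3(BJ)/def2-SVP, 48.0 kcal/mol at PBE0-D3(BJ)/def2-SVP, 41.3 kcal/mol at ωB97X-D/6-311+G(d,p), 46.6 kcal/mol at ωB97X-D/def2-SVP and 37.4 kcal/mol at ωB97M-V/def2-TZVP. What does each switch do to the number? Take the first case: set against B3LYP-D3(BJ)/def2-SVP, PBE0-D3(BJ)/def2-SVP//B3LYP-D3(BJ)/def2-SVP raises the barrier, counted from the reactant at its lowest located minimum, by 8.1 kcal/mol; both barriers are in electronic energy in the gas phase. Then comes the next one: set against B3LYP-D3(BJ)/def2-SVP, ωB97X-D/def2-SVP//B3LYP-D3(BJ)/def2-SVP raises the barrier, counted from the reactant at its lowest located minimum, by 6.7 kcal/mol; both barriers are in electronic energy in the gas phase. For the last one, set against B3LYP-D3(BJ)/def2-SVP, ωB97X-D/6-311+G(d,p)//B3LYP-D3(BJ)/def2-SVP raises the barrier, counted from the reactant at its lowest located minimum, by 1.4 kcal/mol; both barriers are in electronic energy in the gas phase.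

Where does the step lead? The path ends with a reaction energy of 23.0 kcal/mol in electronic energy between the minima at the two ends of the path at ωB97M-V/def2-TZVP//B3LYP-D3(BJ)/def2-SVP in the gas phase. The geometry search itself has a reaction energy of 31.6 kcal/mol in electronic energy between the minima at the two ends of the path at B3LYP-D3(BJ)/def2-SVP in the gas phase. The free fragments show a reaction energy of 25.2 kcal/mol in electronic energy between the separate, relaxed molecules of the two sides at ωB97M-V/def2-TZVP//B3LYP-D3(BJ)/def2-SVP in the gas phase. The blind forecast of 9.0 kcal/mol for the reaction energy in electronic energy between the separate, relaxed molecules of the two sides at ωB97M-V/def2-TZVP//B3LYP-D3(BJ)/def2-SVP in the gas phase came out 16.2 kcal/mol too low.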